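`FC(F)/[CH:4]=[CH:1]\[O:7][CH2:8][CH:3]=[CH2:6]`

A: Start with the ring of atoms in which the bonds change: C4, C1, O7, C8, C3, C6. In the reactant `FC(F)/[CH:4]=[CH:1]\[O:7][CH2:8][CH:3]=[CH2:6]` these six atoms make an open chain, an enol ether joined through O7 to an allyl group.
B: And the ends of that chain are C4 and C6. What happens between them?
A: C4-C6 forms, and O7-C8 breaks. The remaining four bonds change their order. C1-O7 rises to a double bond, and so does C8-C3. C4-C1 drops to a single bond, as does C3-C6. The product is the aldehyde `FC(F)[C@H:4]([CH2:6][CH:3]=[CH2:8])[CH:1]=[O:7]`, with the difluoromethyl group still on C4.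
B: So C4 becomes a stereocentre. What shape does the saddle point have?
A: There the reacting atoms form a ring of six atoms, a chair. That geometry, like the minima on both sides, was optimised at B3LYP-D3(BJ)/def2-SVP in the gas phase.
B: Then every other level is a single point on those geometries. How high is the barrier, and how does its value depend on the level named with it?
A: A convention comes before any energy: unless something else is named, an energy here is an electronic energy at B3LYP-D3(BJ)/def2-SVP in the gas phase, and a barrier is counted from the reactant at its lowest located minimum.
B: Good. Now the barriers, one level after another.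
A: Here is the whole set: on the geometries optimised at B3LYP-D3(BJ)/def2-SVP, the saddle point's and those of the minima on both sides, the barrier in electronic energy above the reactant at its lowest located minimum in the gas phase comes to 25.3 kcal/mol at B3LYP-D3(BJ)/def2-SVP, 23.6 kcal/mol at B3LYP-D3(BJ)/6-31G(d), 31.5 kcal/mol at M06-2X/def2-TZVP and 28.1 kcal/mol at PBE0-D3(BJ)/def2-SVP.
B: What of the reaction energies?
A: At the geometry's own level the calculation finds a reaction energy in electronic energy between the separate, relaxed molecules of the two sides at B3LYP-D3(BJ)/def2-SVP in the gas phase that comes to -18.3 kcal/mol. With the other basis set it is a reaction energy in electronic energy between the separate, relaxed molecules of the two sides at B3LYP-D3(BJ)/6-31G(d)//B3LYP-D3(BJ)/def2-SVP in the gas phase that comes to -18.8 kcal/mol.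
B: And the two remaining levels?
A: One yields a reaction energy in electronic energy between the separate, relaxed molecules of the two sides at M06-2X/def2-TZVP//B3LYP-D3(BJ)/def2-SVP in the gas phase that comes to -16.1 kcal/mol. The other yields a reaction energy in electronic energy between the separate, relaxed molecules of the two sides at PBE0-D3(BJ)/def2-SVP//B3LYP-D3(BJ)/def2-SVP in the gas phase that comes to -19.7 kcal/mol.
B: Now set each barrier against the one at the geometry's own level, in the same order.
A: To begin with the change of basis set, in electronic energy in the gas phase, the change from B3LYP-D3(BJ)/def2-SVP to B3LYP-D3(BJ)/6-31G(d)//B3LYP-D3(BJ)/def2-SVP lowers the barrier, counted from the reactant at its lowest located minimum, by 1.7 kcal/mol.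
B: Next?
A: In electronic energy in the gas phase, the change from B3LYP-D3(BJ)/def2-SVP to M06-2X/def2-TZVP//B3LYP-D3(BJ)/def2-SVP raises the barrier, counted from the reactant at its lowest located minimum, by 6.2 kcal/mol.
B: And the remaining one?
A: In electronic energy in the gas phase, the change from B3LYP-D3(BJ)/def2-SVP to PBE0-D3(BJ)/def2-SVP//B3LYP-D3(BJ)/def2-SVP raises the barrier, counted from the reactant at its lowest located minimum, by 2.8 kcal/mol.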